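`CC(=O)/[C:9](C)=[S+:6]/[O-:3].FC(F)(F)OC[C:4]#[CH:7]`

At the saddle point, the bonds change in a ring of five atoms, C9, S6, O3, C7 and C4, and the reaction as drawn is `CC(=O)/[C:9](C)=[S+:6]/[O-:3].FC(F)(F)OC[C:4]#[CH:7]>>CC(=O)[C@@:9]1(C)[S:6][O:3][CH:7]=[C:4]1COC(F)(F)F`. As drawn, from left to right, this step is a 1,3-dipolar cycloaddition of a sulfine (a thiocarbonyl oxide) to an alkyne. This sulfine has two forms, and this step starts from the one with the larger group on carbon across from the oxygen; its barrier and reaction energy count from that form alone.

In the sulfine, C9 carries a methyl group and an acetyl group and is doubly bonded to S6, which carries O3; S6 bears a formal positive charge and O3 a formal negative charge. In the alkyne, C7 is the terminal carbon with its hydrogen, and C4 carries the methylene group with the trifluoromethoxy group. Two bonds form: C9-C4 and O3-C7. C9-S6 drops to a single bond. C4-C7, drawn triple in the alkyne, is drawn double in the product, whose ring holds five atoms.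

The saddle point and the minima on both sides were optimised at B3LYP-D3(BJ)/def2-SVP; each other level named here is a single point on those geometries. How high is the barrier of this step? How far does that number differ from level to level? The level is B3LYP-D3(BJ)/def2-SVP in the gas phase, the energies are given in electronic energy and a barrier is counted from the separated molecules, unless something else is named.

The shifts come before the barriers. The basis set stays and one functional replaces the other: from B3LYP-D3(BJ)/def2-SVP to PBE0-D3(BJ)/def2-SVP//B3LYP-D3(BJ)/def2-SVP the barrier, counted from the separated molecules, moves by 0.2 kcal/mol: the two values count as about the same; both barriers are in electronic energy in the gas phase. Next, the original functional returns with a new basis set: from B3LYP-D3(BJ)/def2-SVP to B3LYP-D3(BJ)/6-31G(d)//B3LYP-D3(BJ)/def2-SVP the barrier, counted from the separated molecules, moves by 0.4 kcal/mol: the two values count as about the same; both barriers are in electronic energy in the gas phase. The last level keeps that basis set and leaves out the dispersion correction. For this level, from B3LYP-D3(BJ)/def2-SVP to B3LYP/6-31G(d)//B3LYP-D3(BJ)/def2-SVP the barrier, counted from the separated molecules, rises by 9.1 kcal/mol; both barriers are in electronic energy in the gas phase.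

What are the barriers themselves? The optimisation level yields a barrier of 12.9 kcal/mol above the separated molecules, in electronic energy at B3LYP-D3(BJ)/def2-SVP in the gas phase. The first single point yields a barrier of 12.7 kcal/mol above the separated molecules, in electronic energy at PBE0-D3(BJ)/def2-SVP//B3LYP-D3(BJ)/def2-SVP in the gas phase. The second comes to a barrier of 12.5 kcal/mol above the separated molecules, in electronic energy at B3LYP-D3(BJ)/6-31G(d)//B3LYP-D3(BJ)/def2-SVP in the gas phase. The third comes to a barrier of 22.0 kcal/mol above the separated molecules, in electronic energy at B3LYP/6-31G(d)//B3LYP-D3(BJ)/def2-SVP in the gas phase.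

Now the reaction energies, in the same order of levels. The calculation arrives at a -62.4 kcal/mol reaction energy between the separate, relaxed molecules of the two sides, in electronic energy at B3LYP-D3(BJ)/def2-SVP in the gas phase. The first single point yields a -69.3 kcal/mol reaction energy between the separate, relaxed molecules of the two sides, in electronic energy at PBE0-D3(BJ)/def2-SVP//B3LYP-D3(BJ)/def2-SVP in the gas phase. The second comes to a -61.0 kcal/mol reaction energy between the separate, relaxed molecules of the two sides, in electronic energy at B3LYP-D3(BJ)/6-31G(d)//B3LYP-D3(BJ)/def2-SVP in the gas phase. The third comes to a -52.2 kcal/mol reaction energy between the separate, relaxed molecules of the two sides, in electronic energy at B3LYP/6-31G(d)//B3LYP-D3(BJ)/def2-SVP in the gas phase. Outside that comparison, ωB97M-V/def2-TZVP, which benchmarks usually find more accurate, gives this step a barrier of 23.3 kcal/mol and a reaction energy of -51.6 kcal/mol on the same geometries.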